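`CC(C)(Br)[C:7]#[CH:5].C[S:4][OH:3]>>CC(C)(Br)/[CH:7]=[CH:5]/[S@@:4](C)=[O:3]`

`CC(C)(c1cccc(Cl)c1)[C:7]#[CH:5].C[S:4][OH:3]>>CC(C)(c1cccc(Cl)c1)/[CH:7]=[CH:5]/[S@:4](C)=[O:3]`

As drawn, from left to right, either reaction is a syn addition of a sulfenic acid to an alkyne over five centres, giving the vinyl sulfoxide.

Same in the bromo member and the 3-chlorophenyl member: the sulfenic acid, with a methyl group on S4, O3 bonded to S4, and H3 on O3. Same as well: the alkyne end. C5 is the terminal carbon and carries one hydrogen, C7 is the internal one, and C7-C5 is drawn as a triple bond. C7 is attached to a saturated carbon that holds two methyl groups.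

Bond changes, identical in both: C7-H3 forms, C5-S4 forms, O3-H3 breaks. So H3 ends up on C7 and S4 ends up on C5, and C7-C5 is drawn as a double bond in the products, as is the formerly single S4-O3.

The one change is the fourth substituent on that saturated carbon. The bromo member has a bromine atom there. The 3-chlorophenyl member has a benzene ring there, attached through one ring carbon, with chlorine in the meta position. This group stands on no reacting atom: it sits on the carbon next to C7, and C5 lies beyond C7.

Each product is a vinyl sulfoxide. S4 keeps its methyl group, holds O3 as the sulfoxide oxygen and is bonded to C5. C5 and C7 each carry one hydrogen, and S4 and the saturated carbon are drawn trans across the double bond.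

All barriers here are electronic energies in the gas phase; the geometries come from B3LYP-D3(BJ)/def2-SVP for both levels; gaps of 1.0 kcal/mol or less are left uncalled; a barrier means, for both members, the height above the separated molecules.

The bromo member's barrier stands at 12.5 kcal/mol and the 3-chlorophenyl member's at 15.7 kcal/mol at M06-2X/def2-TZVP: the two lie 3.2 kcal/mol apart, and the bromo member has the lower barrier.

The barriers at ωB97M-V/def2-TZVP are 12.0 kcal/mol for the bromo member and 14.7 kcal/mol for the 3-chlorophenyl member: the bromo member has the lower barrier, by 2.7 kcal/mol.

The bromo member's barrier moves by -0.5 kcal/mol from M06-2X/def2-TZVP to ωB97M-V/def2-TZVP, the 3-chlorophenyl member's by -1.0 kcal/mol; the gap, the 3-chlorophenyl member's barrier less the bromo member's, goes from +3.2 kcal/mol to +2.7 kcal/mol: a move of 0.5 kcal/mol.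

Among 279 counted pairs that 200 reactions of the class form, 0.7 kcal/mol is the median size of a barrier's move and 0.2 kcal/mol that of a gap's; eight of ten gaps move by 0.5 kcal/mol or less; of the 136 pairs whose gap is called at M06-2X/def2-TZVP, the order at ωB97M-V/def2-TZVP is the same in 125, the reverse in none and too close to call in 11; the count takes in this pair too.

Should a further pair of this class come up, the gap at M06-2X/def2-TZVP stands for the gap at ωB97M-V/def2-TZVP, give or take 0.5 kcal/mol in eight cases of ten; a barrier by itself moves by 0.7 kcal/mol in the median, at least twice as far as a gap (0.2 kcal/mol); how true either level is lies outside these numbers.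

This pair's gap moves by 0.5 kcal/mol, within the allowance of 0.5 kcal/mol; the order of the two holds, with the bromo member the lower at M06-2X/def2-TZVP as at ωB97M-V/def2-TZVP.

How often such an estimate holds was counted on some computed cases of the class; for further cases it may hold less often.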